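`CC(N)(O)[CH2:8][CH3:4].[CH:2]#[CH:5]`

Six atoms, C8, H8, C5, C2, H4 and C4, make up the ring of the saddle point in the step `CC(N)(O)[CH2:8][CH3:4].[CH:2]#[CH:5]>>CC(N)(O)[CH:8]=[CH2:4].[CH2:2]=[CH2:5]`.

What changes between the two sides? H8 leaves C8 and H4 leaves C4, so C8-H8 and H4-C4 break. H8 ends up on C5 and the former H4 on C2, so C5-H8 and C2-H4 form. C8-C4 rises to a double bond, and C5-C2 drops from a triple to a double bond. The carbon that bears the amino and hydroxy groups stands next to C8 and keeps all its bonds. Two hydrogens thus pass from the four-carbon chain to the two-carbon molecule.

Where do the structures come from? The saddle point and the minima on both sides were optimised at B3LYP-D3(BJ)/def2-SVP. Every other level in this text is a single point on those structures.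

How high is the barrier, and how much does that number differ from level to level? What follows is electronic energy at B3LYP-D3(BJ)/def2-SVP in the gas phase wherever nothing else is named, with each barrier counted from the separated molecules. The calculation gives a barrier in electronic energy above the separated molecules at B3LYP-D3(BJ)/def2-SVP in the gas phase that comes to 35.6 kcal/mol. One single point yields a barrier in electronic energy above the separated molecules at M06-2X/def2-TZVP//B3LYP-D3(BJ)/def2-SVP in the gas phase that comes to 44.6 kcal/mol. The second single point yields a barrier in electronic energy above the separated molecules at ωB97M-V/def2-TZVP//B3LYP-D3(BJ)/def2-SVP in the gas phase that comes to 44.9 kcal/mol.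

What separates the two sides of the step in energy? The optimised minima give a reaction energy of -14.9 kcal/mol in electronic energy between the separate, relaxed molecules of the two sides at B3LYP-D3(BJ)/def2-SVP in the gas phase. The first single point on them yields a reaction energy of -11.3 kcal/mol in electronic energy between the separate, relaxed molecules of the two sides at M06-2X/def2-TZVP//B3LYP-D3(BJ)/def2-SVP in the gas phase. The second yields a reaction energy of -12.3 kcal/mol in electronic energy between the separate, relaxed molecules of the two sides at ωB97M-V/def2-TZVP//B3LYP-D3(BJ)/def2-SVP in the gas phase.

What remains is the size of each shift in the barrier, with the single points taken in the same order. For the first of them, in electronic energy in the gas phase, the change from B3LYP-D3(BJ)/def2-SVP to M06-2X/def2-TZVP//B3LYP-D3(BJ)/def2-SVP raises the barrier, counted from the separated molecules, by 9.1 kcal/mol. For the second, in electronic energy in the gas phase, the change from B3LYP-D3(BJ)/def2-SVP to ωB97M-V/def2-TZVP//B3LYP-D3(BJ)/def2-SVP raises the barrier, counted from the separated molecules, by 9.3 kcal/mol.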